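I start with the ring of five reacting atoms, the place where every bond change happens. Two molecules supply those atoms. One is `CC[N+:7](=[CH2:8])[O-:9]`: C8 is a methylene end, double-bonded to N7, N7 carries the ethyl group and a positive formal charge, and O9 carries the negative one. The other is `CC(=O)N(C)C[C:6]#[CH:4]`: C6 and C4 share a triple bond, C4 holds one hydrogen, and C6 holds the side chain that runs through a methylene to the amide nitrogen. Three atoms from one molecule, two from the other: that is my ring.

Now the ends. C8 and O9 are the open ends of the one molecule, C6 and C4 the two ends of the triple bond. There are two ways to pair them, and I write both down. One way pairs C8 with C6 and O9 with C4: `CC[N+:7](=[CH2:8])[O-:9].CC(=O)N(C)C[C:6]#[CH:4]>>CC[N:7]1[CH2:8][C:6](CN(C)C(C)=O)=[CH:4][O:9]1`. That is the substituted carbon at carbon path: the carbon with the side chain, C6, bonds to the carbon C8. The other way pairs C8 with C4 and O9 with C6: `CC[N+:7](=[CH2:8])[O-:9].CC(=O)N(C)C[C:6]#[CH:4]>>CC[N:7]1[CH2:8][CH:4]=[C:6](CN(C)C(C)=O)[O:9]1`. That is the substituted carbon at oxygen path: the carbon with the side chain, C6, bonds to the oxygen O9.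

Each way, two bonds form and a ring closes. In both drawn products C8-N7 drops to a single bond, and the triple bond between C6 and C4 ends as the double bond of the ring. The two products are isomers. In `CCN1CC(CN(C)C(C)=O)=CO1` the ring oxygen is bonded to the carbon with one hydrogen. In `CCN1CC=C(CN(C)C(C)=O)O1` it is bonded to the carbon with the side chain.

I need a yardstick for the new bonds: bond orders are Wiberg bond orders in the IAO basis, at B3LYP-D3(BJ)/def2-SVP. Now the questions. How far has each new bond come at each transition state? How high is each barrier? How evenly do the two new bonds grow on each path?

I take the substituted carbon at carbon path and look at its saddle point. The pair to watch is C8-C6 and O9-C4. C8-C6 stands at 36% of its change in bond order at the transition state of the substituted carbon at carbon path, and O9-C4 stands at 30% of its change in bond order. I note both figures and move on. Now the substituted carbon at oxygen path, with its pair C8-C4 and O9-C6. C8-C4 stands at 37% of its change in bond order at the transition state of the substituted carbon at oxygen path, and O9-C6 stands at 26% of its change in bond order.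

Both saddle points are in hand. Where do they stand on the way from the two molecules to the ring? The transition state is early in both paths.

Now the heights, and I fix my convention: energies are given in electronic energy at ωB97M-V/def2-TZVP//B3LYP-D3(BJ)/def2-SVP in the gas phase and a barrier is counted from the separated molecules, unless something else is named. I put the two barriers side by side. Going from the substituted carbon at carbon path to the substituted carbon at oxygen path lowers the barrier in electronic energy above the separated molecules at ωB97M-V/def2-TZVP//B3LYP-D3(BJ)/def2-SVP in the gas phase by 1.7 kcal/mol, from 11.0 kcal/mol to 9.3 kcal/mol. On the fork itself, the substituted carbon at oxygen path is favoured over the substituted carbon at carbon path, of the paths computed.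

Next I ask what sets the two transition states apart. Have the forming bonds come equally far on average? The mean share of their change in bond order that the two forming bonds have made at the transition state of the substituted carbon at carbon path, 33%, and that at the transition state of the substituted carbon at oxygen path, 32%, are about the same. And how evenly do they grow on each path? The synchronicity at the transition state of the substituted carbon at oxygen path, 0.83, is smaller than that at the transition state of the substituted carbon at carbon path, 0.91.

Then the products. Which ring comes with which reaction energy? The reaction energy in electronic energy between the separate, relaxed molecules of the two sides at ωB97M-V/def2-TZVP//B3LYP-D3(BJ)/def2-SVP in the gas phase on the substituted carbon at carbon path, -51.8 kcal/mol, is higher than that on the substituted carbon at oxygen path, -53.5 kcal/mol.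

I set one last pair of barriers beside the pair I already have. The barrier in electronic energy above the separated molecules at B3LYP-D3(BJ)/def2-SVP in the gas phase on the substituted carbon at carbon path, 5.2 kcal/mol, is higher than that on the substituted carbon at oxygen path, 2.8 kcal/mol.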